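`Fc1ccccc1[C:6]1=[C:2](Cl)[C:9](=[O:7])[C:3](=[O:10])[O:5]1>>[O+:10]#[C-:3].Fc1ccccc1[C:6](=[O:5])[C:2](Cl)=[C:9]=[O:7]`

`Fc1ccc([C:6]2=[C:2](Cl)[C:9](=[O:7])[C:3](=[O:10])[O:5]2)cc1>>[O+:10]#[C-:3].Fc1ccc([C:6](=[O:5])[C:2](Cl)=[C:9]=[O:7])cc1`

Read from left to right, both reactions drawn here are of one class: each is a loss of carbon monoxide from a furan-2,3-dione to an alpha-oxoketene.

The 2-fluorophenyl member and the 4-fluorophenyl member differ in the place of one fluorine atom on the phenyl ring bonded to C6: in the 2-fluorophenyl member it stands on the ring carbon next to the one bonded to C6, in the 4-fluorophenyl member on the ring carbon opposite that one. Everything else in the two drawings is identical. Each reactant is built on a five-membered ring. Its ring atoms are C6, C2, C9, C3 and O5, with a double bond between C6 and C2 and a chlorine atom on C2. C9 is a carbonyl carbon bearing O7, C3 a carbonyl carbon bearing O10, and O5 the ring oxygen, bonded to C3 and C6. In both members O5-C3 and C3-C9 break, and no new connection between atoms forms. C3 leaves the ring with O10, and C3-O10 rises to a triple bond. The opened chain has O5-C6 risen to a double bond, C2-C6 dropped to a single bond and C9-C2 risen to a double bond. The phenyl ring thus stands on C6, an atom next to O5, which is an end of a breaking bond. The fluorine lies outside the reacting atoms, on that phenyl ring. The products of each member are carbon monoxide and an alpha-oxoketene, in which C6 is a ketone carbon and C2 carries the chlorine atom between C6 and the ketene carbon C9.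

Two barriers that lie 1.0 kcal/mol or less apart count as too close to call; the numbers compared are electronic energies in the gas phase; a barrier means, for both members, the height above the reactant at its lowest located minimum; the energies at both levels rest on the geometries optimised at B3LYP-D3(BJ)/def2-SVP.

The barriers at B3LYP-D3(BJ)/def2-SVP are 32.6 kcal/mol for the 2-fluorophenyl member and 35.4 kcal/mol for the 4-fluorophenyl member; the 2-fluorophenyl member's is the lower by 2.8 kcal/mol.

For the 2-fluorophenyl member the barrier at B3LYP-D3(BJ)/def2-TZVP is 29.0 kcal/mol, for the 4-fluorophenyl member it is 31.7 kcal/mol, a gap of 2.7 kcal/mol with the 2-fluorophenyl member as the lower.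

From B3LYP-D3(BJ)/def2-SVP to B3LYP-D3(BJ)/def2-TZVP the 2-fluorophenyl member's barrier moves by -3.6 kcal/mol and the 4-fluorophenyl member's by -3.7 kcal/mol: the gap (the 4-fluorophenyl member's barrier less the 2-fluorophenyl member's) goes from +2.8 kcal/mol to +2.7 kcal/mol and so moves by 0.1 kcal/mol.

With 345 pairs of 238 reactions of this class counted, a gap moves by 0.2 kcal/mol in the median where a barrier moves by 3.4 kcal/mol (sizes alone), and by 0.7 kcal/mol or less in eight pairs of ten; the order that is called at B3LYP-D3(BJ)/def2-SVP, in 196 pairs, stands at B3LYP-D3(BJ)/def2-TZVP in 179, is turned round in none and is too close to call in 17; this pair is among those counted.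

If a further pair of this class is in question, the gap at B3LYP-D3(BJ)/def2-TZVP is usually found within 0.7 kcal/mol of the gap at B3LYP-D3(BJ)/def2-SVP; the barriers themselves move at least twice as far: 3.4 kcal/mol in the median against 0.2 kcal/mol; how true either level is lies outside these numbers.

The gap of this pair moves by 0.1 kcal/mol, which lies within the 0.7 kcal/mol that covers eight cases of ten; the order of the two holds, with the 2-fluorophenyl member the lower at B3LYP-D3(BJ)/def2-SVP as at B3LYP-D3(BJ)/def2-TZVP.

How often such an estimate holds was counted on some computed cases of the class; for further cases it may hold less often.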